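A student asks: what happens to this four-membered ring ketone, and how high is the barrier on the way?

Let us start with what the drawing itself tells you, before any energy comes in. This is the reaction, with the reacting atoms labelled: `O=[C:2]1[CH:4]=[C:3](C(F)F)[C@H:7]1Cl>>O=[C:2]=[CH:4]/[C:3](C(F)F)=[CH:7]/Cl`. On the left stands a ring of four carbons: C2, C4, C3 and C7. C2 carries the oxygen as a carbonyl group. C4 is bonded to C2, carries one hydrogen, and is joined to C3 by the drawn double bond. C3 carries the difluoromethyl group. C7 is bonded to C3 and to C2, and it carries the chlorine and one hydrogen. So the chlorine sits on one end of the bond between C2 and C7, and the carbonyl group sits on the other end.

As drawn, from left to right, this step is an electrocyclic ring opening of a cyclobutenone to a vinylketene.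

Compare the right-hand side with the left, and you can read off which bonds change. C2-C7 breaks, and the ring becomes an open chain. C2-C4 rises to a double bond, which gives C2 a double bond on each side, one to the oxygen and one to C4. C3-C7 rises to a double bond as well. C4-C3 drops to a single bond. The oxygen stays on C2, the difluoromethyl group stays on C3, and the chlorine stays on C7.

Before any number, take the view from the structures alone, as a forecaster did who saw no calculation. The forecaster reasoned that no other bond would be made or broken in this step. It concluded that C2-C7 would break while the double bonds moved, all in one stage through one transition state. The forecaster judged that the open form would gain little in energy over the ring. It concluded that the transition state should sit roughly midway between the two ends. The forecaster reasoned that the opening of the ring should bring the barrier down. It expected the chlorine on C7 to rotate outward and to bring the barrier down further.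

Now follow the atoms from the reactant end. Two conventions come first. Unless something else is named, an energy here is an electronic energy at B3LYP-D3(BJ)/def2-SVP in the gas phase, and a barrier is counted from the minimum at the reactant end of the path. Bond orders are Wiberg bond orders in the IAO basis.

The bond to watch is C2-C7, the one that has to go in the drawing. Look at its length and its bond order, and look at the energy beside them. At 1% of the stretch of the path in which the bonds change the electronic energy at B3LYP-D3(BJ)/def2-SVP in the gas phase is 7.5 kcal/mol above the minimum at the reactant end of the path, with C2-C7 at 1.63 Å (bond order 0.85).

Where does the transition state lie? The transition state lies at 62% of the stretch of the path in which the bonds change. That is the next place to stop, and the questions stay the same: how long is the bond between C2 and C7 there, and what bond order does it still have? At 62% of the stretch of the path in which the bonds change the electronic energy at B3LYP-D3(BJ)/def2-SVP in the gas phase is 21.3 kcal/mol above the minimum at the reactant end of the path, with C2-C7 at 2.08 Å (bond order 0.42). The point at 62% of that stretch is not the path's end: its energy stands 28.1 kcal/mol above the minimum at the product end of the path. The step has a reaction energy in electronic energy between the minima at the two ends of the path at B3LYP-D3(BJ)/def2-SVP in the gas phase that comes to -6.8 kcal/mol.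

How high, then, is the barrier? The calculation finds a barrier in electronic energy above the minimum at the reactant end of the path at B3LYP-D3(BJ)/def2-SVP in the gas phase that comes to 21.3 kcal/mol. Beside it stands a barrier in electronic energy above the minimum at the reactant end of the path at ωB97M-V/def2-TZVP//B3LYP-D3(BJ)/def2-SVP in the gas phase that comes to 24.8 kcal/mol.

Now go back to the three questions from the start. On the height of the climb, the blind forecast of 28.0 kcal/mol for the barrier in electronic energy above the minimum at the reactant end of the path at B3LYP-D3(BJ)/def2-SVP in the gas phase was 6.7 kcal/mol too high. The blind forecast that the transition state would be central holds: judged by how far the bond changes have come, the transition state is central. And on the way the bonds move, the forecast that the path would run in one stage holds: along the path the bonds change in one stage.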